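Start with the groups that sit on the reacting atoms in this reaction: `COc1ccc(/[N:7]=[C:3](\C)[N:2]=[N+:5]=[N-:9])cc1>>COc1ccc(-[n:7]2[c:3](C)[n:2][n:5][n:9]2)cc1`. What do you see at N7? It carries an aryl ring, a benzene ring with a methoxy group on the carbon opposite N7, and a double bond joins it to C3. And on C3? You find a methyl group and, through a single bond, N2. N2 belongs to an azide group: the chain runs N2, N5, N9, with double bonds drawn along it, a formal positive charge on N5 and a formal negative charge on N9.

Now look at the other side of the arrow. What has become of the open chain? The product is a tetrazole, a five-membered ring made of N7, C3, N2, N5 and N9, four nitrogens and one carbon, with the aryl ring still on N7 and the methyl group still on C3. Both sides hold the same atoms, so this is an isomerisation of one molecule, and nothing leaves. How many bonds must form? One: N7-N9 is the new bond, and it closes the ring. How many break? None, as drawn. The end of the azide chain, N9, is now bonded to the nitrogen that bears the aryl ring. The other bonds on the list change their order. C3-N2, a single bond in the reactant, gains double-bond character. N7-C3 gives up double-bond character, and N2-N5 and N5-N9 do the same. What about the methyl group, the aryl ring and its methoxy group? Their bonds appear nowhere among the changes.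

So how high is the pass from chain to ring? Each number in a solvent rests on single points at the gas-phase geometries, in electronic energy at B3LYP-D3(BJ)/def2-SVP, and is set against the gas phase; the barrier is counted from the minimum at the reactant end of the path; up to 0.5 kcal/mol counts as about the same. The calculation finds a barrier of 13.6 kcal/mol in the gas phase for this ring closure. The bond at stake throughout is N7-N9, the new bond of the ring. With the conductor-like model, acetonitrile lowers the barrier by 0.6 kcal/mol; toluene lowers it by 0.3 kcal/mol: the second counts as about the same as in the gas phase. With SMD, acetonitrile lowers the barrier by 1.3 kcal/mol; toluene lowers it by 0.9 kcal/mol. For acetonitrile SMD leaves the barrier 0.7 kcal/mol below the conductor-like model's, the larger of the two gaps between the models. By charge is meant the IAO charge. The labelled atoms are the imine nitrogen N7, the carbon C3 that bears the methyl group, and the three azide nitrogens N2, N5 and N9; at them N7-N9 forms, C3-N2 gains double-bond character, and N7-C3, N2-N5 and N5-N9 give up double-bond character. At the transition state the labelled atoms bear 0.26 e less charge, signs aside, than at the reactant end of the path. Take 100 steps computed alike whose labelled atoms bear over 0.10 e less charge, signs aside, at the transition state: acetonitrile in the conductor-like model lowers the barrier in 31 of them, leaves it about the same in 36 and raises it in 33; this step is among the 31 with the lower barrier; in SMD acetonitrile lowers this step's barrier.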